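What barrier does this step have, and how long are its two changing bonds at the saddle point? The forecaster could see the structures and the bonds that change; it could see no number of the calculation.

The step as drawn is `[CH2:1]=[CH:6][C:10](C)([O:2][c:5]1c(=O)c(cc([c:8]([cH:9]1)C)-c1cc(ccc1)-c1ccc2ccccc2c1)O)C>>c12c(cc(-c3cccc(c3)C3C=C(C([C:5]([C@@H:9]([CH2:1][CH:6]=[C:10](C)C)[C:8]=3C)=[O:2])=O)O)cc2)cccc1`. In the reactant, a seven-membered ring carries an ether oxygen. O2 joins C5 of that ring to C10, and C10 bears two methyl groups and the vinyl group C6=C1. C9 is the ring carbon next to C5, and it bears one hydrogen. Read off the drawing, C1-C9 forms and C10-O2 breaks. C6-C10 turns into a double bond, C1-C6 falls to a single bond, and O2-C5 rises to a double bond. Read left to right, the step is the Claisen rearrangement of an allyl aryl ether.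

The forecaster reasoned that the bond from C10 to O2 would be weak because C10 was tertiary and allylic. It thought that positive charge would build easily on that carbon. It argued that the departing oxygen would be a good leaving partner because it belonged to a delocalised, acid-like ring system. It also argued that dearomatisation would cost less in a seven-membered ring than in benzene. The forecaster judged that these features should bring the barrier down. It assumed that charge separation would find no stabilisation in the gas phase. The forecaster pictured a dissociative transition state, early in bond formation. It reasoned that the tertiary carbon would let C10-O2 stretch a good deal and that C1-C9 would remain long.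

Now the calculation. The source of the energies and geometries is the neural network potential OrbMol v2. Counting starts at the reactant-side minimum, in gas-phase electronic energy.

How high is the climb? The reactant faces a barrier that comes to 30.1 kcal/mol. The blind guess of 28.0 kcal/mol for the barrier ended up 2.1 kcal/mol too low. The overall balance of the step is a -3.8 kcal/mol reaction energy from start to end of the path. The path was traced from one initial conformer.

Next comes the electronic structure of the saddle point. Bond orders are Wiberg's, from GFN2-xTB. Among the bonds around the oxygen and the ring, the calculation finds a bond order of 1.25 for C5-C9 at the transition state, a bond order of 1.20 for C9-C8 and a bond order of 1.49 for O2-C5. The allyl part shows a bond order of 1.38 for C6-C10 and a bond order of 1.52 for C1-C6. The two bonds that form and break carry a bond order of 0.31 for C1-C9 and a bond order of 0.26 for C10-O2.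

Now the lengths. The optimised reactant has C10-O2 measuring 1.46 Å at the path's reactant end, and the saddle point has C10-O2 of length 2.12 Å at the transition state. The forecast of 2.25 Å for C10-O2 was 0.13 Å too long. The new bond appears in the product, with C1-C9 at 1.54 Å at the end of the path, and the saddle point has C1-C9 of length 2.23 Å in the transition state. The forecast of 2.50 Å for C1-C9 came out 0.27 Å too long. The potential approximates ωB97M-V in def2-TZVPD. A fit to DFT on related steps lowered the energy of the saddle point by three tenths of a kcal/mol.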